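`CC[C@:9]1(c2ccc(Br)cc2)[CH2:2][C:8](=O)[O:6]1`

Either C2-C9 and O6-C8 break, or C2-C8 and C9-O6 break; those are the two pairs on offer, and each pair consists of opposite sides of one ring. The starting structure `CC[C@:9]1(c2ccc(Br)cc2)[CH2:2][C:8](=O)[O:6]1` carries a four-membered ring of three carbons and one oxygen. C9 bears the ethyl group and the bromophenyl group, C2 is a methylene carbon, C8 carries the carbonyl oxygen, and O6 bridges C8 and C9. Neither the ethyl group nor the bromophenyl group takes part in any bond change: both stay on C9 on either path. Breaking one pair leaves the other pair of ring bonds in place, and those two remaining bonds are the ones that must each gain a second bond.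

On the ketene route, `CC[C@:9]1(c2ccc(Br)cc2)[CH2:2][C:8](=O)[O:6]1>>CC[C:9](c1ccc(Br)cc1)=[O:6].O=[C:8]=[CH2:2]`, C2-C9 and O6-C8 break, and C2-C8 rises to a double bond and C9-O6 rises to a double bond. C9 ends as the carbonyl carbon of the ketone `CCC(=O)c1ccc(Br)cc1`, and C2 and C8 leave as ketene, `C=C=O`. On the carbon dioxide route, `CC[C@@:9]1(c2ccc(Br)cc2)[CH2:2][C:8](=O)[O:6]1>>CC[C:9](c1ccc(Br)cc1)=[CH2:2].O=[C:8]=[O:6]`, C2-C8 and C9-O6 break, and C2-C9 rises to a double bond and O6-C8 rises to a double bond. C9 and C2 end up in the alkene `[CH2:2]=[C:9](CC)c1ccc(Br)cc1`, and C8 leaves with both of its oxygens as `O=[C:8]=[O:6]`. O6 ends on C9 on the ketene route and on C8 on the carbon dioxide route; C2 ends on C8 on the ketene route and on C9 on the carbon dioxide route. The starting structures drawn for the two routes are mirror images, but either enantiomer can take either path.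

Four things are open. How far has each breaking bond stretched at the transition state of its path? Which of each pair of breaking bonds has gone further along? How high does each transition state stand above the shared reactant? And where does each pair of products lie relative to that reactant?

For the progress of each bond, the bond orders are of Wiberg's kind, in the IAO basis, at B3LYP-D3(BJ)/def2-SVP. Along the ketene route the two breaking bonds reach C2-C9 at 2.43 Å and O6-C8 at 1.61 Å at the transition state of the loss of a ketene path. In bond-order terms, C2-C9 has covered 71% of the way to its product bond order, and O6-C8 has covered 41% of the way to its product bond order. Along the carbon dioxide route the other pair of ring bonds reaches C2-C8 at 1.70 Å and C9-O6 at 2.29 Å at the transition state of the loss of carbon dioxide path. Measured the same way, C2-C8 has covered 30% of the way to its product bond order, and C9-O6 has covered 85% of the way to its product bond order.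

Both transition states are now in hand, and both are reached from the same ring. Unless something else is named, an energy here is an electronic energy at ωB97M-V/def2-TZVP on geometries from B3LYP-D3(BJ)/def2-SVP in the gas phase, and a barrier is counted from the reactant at its lowest located minimum. Put side by side, from the loss of carbon dioxide path to the loss of a ketene path the barrier in electronic energy above the reactant at its lowest located minimum at ωB97M-V/def2-TZVP//B3LYP-D3(BJ)/def2-SVP in the gas phase goes up by 16.1 kcal/mol, from 38.8 kcal/mol to 54.9 kcal/mol. The loss of carbon dioxide path is favoured over the loss of a ketene path, of the paths computed.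

What sets the two transition states apart? Which breaking bond has moved on in each structure? At the transition state of the loss of a ketene path, O6-C8 is less advanced than C2-C9. For the other route, at the transition state of the loss of carbon dioxide path, C2-C8 is less advanced than C9-O6. Where along its path does each transition state stand? The transition state is central in both paths.

Each route ends in its own pair of molecules, a ketone with ketene and an alkene with carbon dioxide. What reaction energy does each pair carry? The reaction energy in electronic energy between the separate, relaxed molecules of the two sides at ωB97M-V/def2-TZVP//B3LYP-D3(BJ)/def2-SVP in the gas phase on the loss of carbon dioxide path, -6.3 kcal/mol, is lower than that on the loss of a ketene path, 27.2 kcal/mol. One further pair of barriers comes from the energies of the optimised geometries themselves. The barrier in electronic energy above the reactant at its lowest located minimum at B3LYP-D3(BJ)/def2-SVP in the gas phase on the loss of a ketene path, 47.9 kcal/mol, is higher than that on the loss of carbon dioxide path, 31.8 kcal/mol.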